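`[N-:5]=[N+:8]=[O:1].C[C:3](C)=[CH:7]Oc1ccccc1`

Take the ring of five atoms on the product side, C3, O1, N8, N5 and C7: where do they come from? Here is the step as drawn: `[N-:5]=[N+:8]=[O:1].C[C:3](C)=[CH:7]Oc1ccccc1>>C[C:3]1(C)[O:1][N:8]=[N:5][C@@H:7]1Oc1ccccc1`. The step drawn here, read from left to right, is a 1,3-dipolar cycloaddition of nitrous oxide to an alkene. On the left you have two molecules. The first, `[N-:5]=[N+:8]=[O:1]`, is a chain of three atoms, N5, N8 and O1, with a formal negative charge on N5 and a formal positive charge on N8. The second, `C[C:3](C)=[CH:7]Oc1ccccc1`, holds the double bond C3-C7. What sits at its two ends? C3 carries two methyl groups, and C7 carries a hydrogen and a phenoxy group, bonded through the phenoxy oxygen. On the right you have one molecule, `C[C:3]1(C)[O:1][N:8]=[N:5][C@@H:7]1Oc1ccccc1`, and you will find no formal charges on it. Which bonds are new? O1-C3 forms, joining the oxygen end of the chain to the carbon with the methyl groups, and N5-C7 forms, joining the nitrogen end to the carbon with the phenoxy group. Which bonds are gone? Two double bonds: C3-C7 drops to a single bond, and O1-N8 drops to a single bond. C7 is drawn as a stereocentre in the product. A reaction energy here is the product side's energy less the reactant side's, taken between the separate, relaxed molecules of the two sides; the level is B3LYP-D3(BJ)/def2-SVP in the gas phase, for geometries and harmonic frequencies too; throughout this class two molecules become one; each species counts as an ideal gas at 1 atm, 298.15 K. This step's reaction energy: -8.0 kcal/mol in electronic energy, 7.0 kcal/mol in free energy; the correction is +15.0 kcal/mol. By itself the entropy term is +13.2 kcal/mol: of two molecules' translation and rotation only one molecule's is left in the product; zero-point energy and thermal enthalpy make up the other +1.8 kcal/mol of the correction. Whatever the class, over 22,021 computed steps in which two molecules become one, the largest with 28 non-hydrogen atoms, the median correction is +18.1 kcal/mol, four in five from +16.1 kcal/mol to +19.7 kcal/mol; so a step of no known class is estimated by its electronic reaction energy plus 18.1 kcal/mol, with 2.0 kcal/mol as the margin. That margin comes from the classes counted, most of them cycloadditions, and does not hold for every class: many steps that join two molecules add only about 15 kcal/mol. Within the class, over 152 counted steps, the correction has its median at +14.3 kcal/mol; +13.6 kcal/mol to +15.3 kcal/mol holds four of five; this step lies inside that range. The finer rule puts the reaction energy in free energy of a further step of the class at its electronic reaction energy plus 14.3 kcal/mol, margin 1.0 kcal/mol, as far as that range reaches from the median; it is the correction's spread that the margin measures: how accurate the reaction energy is at this level is another matter. The coarser rule, worked on this step, gives 10.1 kcal/mol where the calculation has 7.0 kcal/mol: 3.1 kcal/mol apart, outside the coarser rule's margin of 2.0 kcal/mol. With the class known, -8.0 kcal/mol plus 14.3 kcal/mol comes to 6.3 kcal/mol, which leaves 0.7 kcal/mol to the computed 7.0 kcal/mol, inside the class's margin of 1.0 kcal/mol; here the class's rule comes nearer.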